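The one bond to be made in `CC(C)C[C:6]#[N+:7][CH-:4][C:3](C#N)=[CH2:2]>>CC(C)C[C:6]1=[N:7][CH:4]=[C:3](C#N)[CH2:2]1` is C6-C2, and the links C6-N7 and C3-C2 each have to give up one of their bonds. As drawn, from left to right, this step is a 1,5-electrocyclisation of a C-vinyl nitrile ylide. The reactant is an open chain that carries two formal charges: plus on N7, minus on C4, a carbon with one hydrogen. N7 is triply bonded to C6, and C6 bears an isobutyl group. From N7 the chain runs through C4 to C3, which carries the cyano group and is doubly bonded to C2, a methylene end with two hydrogens. The product is a neutral molecule with a five-membered ring made up of C6, N7, C4, C3 and C2, with N7 as its one nitrogen. The new bond C6-C2 closes that ring and joins the carbon with the isobutyl group to the methylene end. None of the links of the reactant is gone in the product. C6-N7 is a double bond on the right, C3-C2 drops to a single bond, and C4-C3 rises to a double bond. C2 stands in the ring as its one saturated atom, between C6 and C3. The comparison is of electronic energies in the gas phase; one set of geometries, optimised at B3LYP-D3(BJ)/def2-SVP, serves both levels; by reaction energy is meant the difference between the reactant and the product, each at its lowest located minimum. The reaction energy of this step is -43.0 kcal/mol at B3LYP-D3(BJ)/def2-SVP, -52.2 kcal/mol at ωB97M-V/def2-TZVP: the reaction energy shifts by -9.2 kcal/mol. For this class (145 counted steps), the median shift is -8.9 kcal/mol, with eight of ten between -9.8 kcal/mol and -7.4 kcal/mol; this step, not one of those counted, lies inside that span. With a further step of this class in hand, take 8.9 kcal/mol off its reaction energy at B3LYP-D3(BJ)/def2-SVP to estimate the one at ωB97M-V/def2-TZVP; 1.5 kcal/mol is the margin (how far that span reaches from its median); that margin is on the change of level alone. On this step: -43.0 kcal/mol less 8.9 kcal/mol gives -51.9 kcal/mol; at ωB97M-V/def2-TZVP the calculation gives -52.2 kcal/mol; the two values lie 0.3 kcal/mol apart, inside the margin; if the 8.9 kcal/mol is left out, the gap comes to 9.2 kcal/mol.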